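`Clc1ccc([N:3]=[N+:1]=[N-:6])cc1.Br[C:9]#[CH:8]`

Which way round does this aryl azide add to bromoacetylene?

Which alkyne carbon ends up bonded to N3, the nitrogen that carries the ring? Let us begin with what the drawings give us. The azide `Clc1ccc([N:3]=[N+:1]=[N-:6])cc1` is a chain of three nitrogens: N3 is bonded to the chlorinated benzene ring, N1 stands in the middle, and N6 is the free end. The alkyne `Br[C:9]#[CH:8]` has two carbons that differ: C9 bears the bromine and C8 bears the hydrogen. Each end of the nitrogen chain must bond to one alkyne carbon, and a five-membered ring closes.

Those two ends and two carbons can be paired in two ways, and both pairings begin from the same two molecules. The substituted carbon at terminal nitrogen path is drawn `Clc1ccc([N:3]=[N+:1]=[N-:6])cc1.Br[C:9]#[CH:8]>>Clc1ccc(-[n:3]2[n:1][n:6][c:9](Br)[cH:8]2)cc1`: N3-C8 and N6-C9 form, and the product `Clc1ccc(-[n:3]2[cH:8][c:9](Br)[n:6][n:1]2)cc1` has the bromine on the carbon bonded to N6. The substituted carbon at substituted nitrogen path is drawn `Clc1ccc([N:3]=[N+:1]=[N-:6])cc1.Br[C:9]#[CH:8]>>Clc1ccc(-[n:3]2[n:1][n:6][cH:8][c:9]2Br)cc1`: N3-C9 and N6-C8 form, and the product `Clc1ccc(-[n:3]2[n:1][n:6][cH:8][c:9]2Br)cc1` has the bromine on the carbon bonded to N3. Both products hold the same ring of three nitrogens and two carbons, with the aryl group on N3. Keep your eye on C9 as you read, as the bromine is what tells the two paths apart.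

Three things stay open. How far have the new bonds come at each transition state? How high is each barrier, counted from the same starting point? And once the two transition states stand side by side, what tells them apart?

We need one convention before we go on: the bond orders are of Wiberg's kind, in the IAO basis and the charges are IAO charges, at B3LYP-D3(BJ)/def2-SVP. Take the path that joins C9 to N6: N3-C8 at the transition state of the substituted carbon at terminal nitrogen path, 2.19 Å, and N6-C9, 2.20 Å, are about the same. Now take the path that joins C9 to N3: N6-C8 at the transition state of the substituted carbon at substituted nitrogen path, 2.14 Å, is shorter than N3-C9, 2.26 Å.

With both transition states in hand, we can turn to their height. Unless the sentence names something else, read every energy as electronic energy at ωB97M-V/def2-TZVP on geometries from B3LYP-D3(BJ)/def2-SVP in the gas phase and every barrier as measured from the separated molecules. Set side by side, the barrier in electronic energy above the separated molecules at ωB97M-V/def2-TZVP//B3LYP-D3(BJ)/def2-SVP in the gas phase on the substituted carbon at substituted nitrogen path, 20.1 kcal/mol, and that on the substituted carbon at terminal nitrogen path, 20.8 kcal/mol, are about the same. For the gap itself, the barrier in electronic energy above the separated molecules at ωB97M-V/def2-TZVP//B3LYP-D3(BJ)/def2-SVP in the gas phase of the substituted carbon at terminal nitrogen path and that of the substituted carbon at substituted nitrogen path lie 0.7 kcal/mol apart, which counts as about the same. As for a verdict, the substituted carbon at substituted nitrogen path and the substituted carbon at terminal nitrogen path lie too close to name a winner.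

What, then, can we say about the two transition states themselves? Start with the progress of the new bonds, one path at a time. On the path that joins C9 to N6, at the transition state of the substituted carbon at terminal nitrogen path, N3-C8 and N6-C9 are about equally far along. On the path that joins C9 to N3, N6-C8 and N3-C9 are about equally far along at the transition state of the substituted carbon at substituted nitrogen path. And where do they stand along the reaction? The transition state is early in both paths.

Do the charges separate the two paths? At the nitrogen ends, the two paths are about the same in the charge on N3 and the charge on N6, all at the transition state. That leaves the two alkyne carbons. The calculation places C9 with a charge of -0.18 e at the transition state of the substituted carbon at terminal nitrogen path beside C8 with a charge of -0.19 e. The other path has C9 with a charge of -0.16 e at the transition state of the substituted carbon at substituted nitrogen path beside C8 with a charge of -0.21 e.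

The two products differ in where the bromine stands, and that brings us to the far end of each path. The reaction energy in electronic energy between the separate, relaxed molecules of the two sides at ωB97M-V/def2-TZVP//B3LYP-D3(BJ)/def2-SVP in the gas phase on the substituted carbon at terminal nitrogen path, -75.1 kcal/mol, is lower than that on the substituted carbon at substituted nitrogen path, -73.2 kcal/mol. One comparison remains, and you can set it beside the earlier pair of barriers yourself. The barrier in electronic energy above the separated molecules at B3LYP-D3(BJ)/def2-SVP in the gas phase on the substituted carbon at substituted nitrogen path, 14.1 kcal/mol, is lower than that on the substituted carbon at terminal nitrogen path, 15.6 kcal/mol.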